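Two bonds have to be made or broken in `CC(C)(C)/[CH:9]=[CH:1]\[CH2:8][N:2]=[N+:5]=[N-:6]>>CC(C)(C)[C@H:9]([CH:1]=[CH2:8])[N:6]=[N+:5]=[N-:2]`: N6-C9 and N2-C8.

The step drawn here, read from left to right, is a [3,3]-sigmatropic shift of an allylic azide (Winstein rearrangement).

What is each molecule? The reactant is an open-chain azide. Its azide group stands on the methylene carbon C8, and its carbon-carbon double bond lies between C1 and C9, drawn cis, with a tert-butyl group on C9. The product is an open-chain azide as well, with the azide group on C9 and a terminal vinyl group, made up of C1 and C8, on that same carbon.

Which bonds are new on the product side, and which are gone? N6-C9 forms, joining the terminal nitrogen of the reactant's azide group to C9. N2-C8 breaks. C1-C9 drops to a single bond, and C8-C1 rises to a double bond.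

What becomes of the nitrogen ends? N2 is the attached nitrogen in the reactant and the terminal one in the product, where it carries the formal negative charge. N6 carries that charge in the reactant and is the attached nitrogen in the product.

What is new at C9? In the product it is a stereocentre, drawn with one defined configuration; the reactant has none.

A single level serves throughout, B3LYP-D3(BJ)/def2-SVP in the gas phase, for geometries and harmonic frequencies too; throughout this class one molecule becomes another; both reaction energies are differences between the reactant and the product, each at its lowest located minimum, product side less reactant side.

This step's reaction energy: -3.2 kcal/mol in electronic energy, -4.0 kcal/mol with zero-point energy; the correction is -0.8 kcal/mol.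

The correction is a change in zero-point energy, the energy that every vibration keeps even at absolute zero: no molecule is gained or lost here, so the correction reflects stiffer or softer vibrations, not more or fewer of them.

Over all 14,077 computed steps in which one molecule becomes another, whatever their class, none larger than 26 non-hydrogen atoms, the corrections centre on a median of 0.0 kcal/mol, with four in five between -0.9 kcal/mol and +1.8 kcal/mol; a step of an unknown class can go by its electronic reaction energy alone, give or take 1.8 kcal/mol.

Set apart as this class, 108 counted steps show a median correction of -0.5 kcal/mol, with -0.9 kcal/mol to -0.3 kcal/mol for four in five; this step lies inside that range.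

The finer rule puts the reaction energy with zero-point energy of a further step of the class at its electronic reaction energy less 0.5 kcal/mol, margin 0.4 kcal/mol, as far as that range reaches from the median; it is the correction's spread that the margin measures: how accurate the reaction energy is at this level is another matter.

This step by the coarser rule: -3.2 kcal/mol unchanged, against -4.0 kcal/mol from the calculation, a gap of 0.8 kcal/mol, inside that rule's margin of 1.8 kcal/mol.

The class's rule, worked likewise: -3.2 kcal/mol less 0.5 kcal/mol gives -3.7 kcal/mol, 0.3 kcal/mol from the computed -4.0 kcal/mol, inside the class's margin of 0.4 kcal/mol; the nearer estimate is the class's.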